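We begin with what the forecaster could see, and what it could not. It saw the structures, the bonds that change, the level and the medium. It saw no number from the calculation, and we keep to that same view for a moment. So let us put the step on the board: `FC(F)(F)[C:5]#[N+:3][S-:4].C[C:8](C)=[CH:6]CC#N>>C[C:8]1(C)[C:5](C(F)(F)F)=[N:3][S:4][C@H:6]1CC#N`.

The step drawn here, read from left to right, is a 1,3-dipolar cycloaddition of a nitrile sulfide to an alkene. Partner A is `FC(F)(F)[C:5]#[N+:3][S-:4]`, which bears N3, S4 and C5, and partner B is `C[C:8](C)=[CH:6]CC#N`, which bears C6 and C8.

Let us read the drawing slowly. In partner A the trifluoromethyl group stands on C5, and the chain runs from C5 through N3 to S4. C5-N3 is drawn triple in partner A and double in the product. Partner B carries two methyl groups on C8 and a cyanomethyl group on C6. C5-C8 and S4-C6 are the new bonds, and the C8-C6 double bond drops to a single bond. The product is drawn with a five-membered ring.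

What would somebody make of these drawings alone? The forecaster reasoned that the trifluoromethyl group would pull electron density out of the dipole. The two methyl groups on C8 should push electron density into the alkene. The forecaster thought that this match of the two ends would keep the barrier in check, while bending the linear dipole and the methyl groups at C8 should push it up. The step should be strongly exothermic, and the forecaster expected both forming bonds to be long at the saddle point. Those methyl groups should stretch C5-C8 somewhat, and S4-C6 was thought to be long by nature. From this the forecaster inferred a figure for the barrier and a distance for each forming bond; it concluded that the transition state would be central.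

Now we open the calculation. It finds a saddle point with a single imaginary frequency of 316i cm-1. What moves in that mode? C5-C8 makes up 75% of the stretching of the two forming bonds in the imaginary mode, and S4-C6 makes up 25% of the stretching of the two forming bonds in the imaginary mode.

We take the carbon end of the dipole next, where the optimised structure has C5-C8 at 2.29 Å at the transition state. The forecast of 2.25 Å for C5-C8 came out 0.04 Å too short, which counts as a hit.

Across the ring, at the sulfur end, the same structure has S4-C6 at 2.81 Å. The forecast of 2.55 Å for S4-C6 came out 0.26 Å too short.

The ring then closes with C5-C8 at 1.54 Å at the product end of the path and S4-C6 at 1.86 Å.

Now we change the yardstick. By bond order is meant the Wiberg bond order in the IAO basis, by charge the IAO charge, at B3LYP-D3(BJ)/def2-SVP. The bond order of C5-C8 at the transition state, 0.26, and that of S4-C6, 0.23, are about the same. The drawn multiple bonds show a bond order of 2.13 for C5-N3 at the transition state and a bond order of 1.59 for C8-C6.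

Where on the path does this place the saddle point? C5-C8 stands at 27% of its change in bond order, and S4-C6 stands at 24% of its change in bond order. On average the two forming bonds stand at 26% of their change in bond order. The blind forecast that the transition state would be central does not hold: the transition state is early.

Electrons move across as well. Partner B has given up 0.05 e of charge at the transition state, and partner A has taken up 0.05 e of charge at the transition state. We also write the frontier orbitals on the board. The gap from the HOMO of partner A to the LUMO of partner B at B3LYP-D3(BJ)/def2-SVP, 6.8 eV, is larger than the gap from the HOMO of partner B to the LUMO of partner A at B3LYP-D3(BJ)/def2-SVP, 5.4 eV.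

That leaves the energies. Energies are given in electronic energy at ωB97M-V/def2-TZVP//B3LYP-D3(BJ)/def2-SVP in the gas phase, unless something else is named, and a barrier is counted from the complex of the two partners. Over the whole path the calculation gives a reaction energy in electronic energy between the minima at the two ends of the path at ωB97M-V/def2-TZVP//B3LYP-D3(BJ)/def2-SVP in the gas phase that comes to -55.7 kcal/mol.

What does distortion cost on the way to the saddle point? The electronic distortion energy of partner A at B3LYP-D3(BJ)/def2-SVP in the gas phase, 13.7 kcal/mol, is larger than that of partner B, 7.0 kcal/mol. The 13.7 kcal/mol of electronic energy to distort partner A, the 7.0 kcal/mol of electronic energy to distort partner B and the electronic interaction energy of -18.5 kcal/mol between them add up to the barrier of 2.2 kcal/mol in electronic energy above the separated molecules at B3LYP-D3(BJ)/def2-SVP in the gas phase.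

One quantity remains on the board, and the climb itself comes to a barrier of 12.9 kcal/mol in electronic energy above the complex of the two partners at ωB97M-V/def2-TZVP//B3LYP-D3(BJ)/def2-SVP in the gas phase. The blind forecast of 15.0 kcal/mol for the barrier in electronic energy above the complex of the two partners at ωB97M-V/def2-TZVP//B3LYP-D3(BJ)/def2-SVP in the gas phase came out 2.1 kcal/mol too high.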